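The reaction as drawn is `COC(=O)C[NH2+:7][BH3-:3].c1csc([CH:5]=[O:9])c1>>COC(=O)C[NH:7][BH2:3].c1csc([CH2:5][OH:9])c1`. On the left, N7 carries a formal positive charge and bears H7, B3 and a methylene group that leads on to a methyl ester. B3 carries the formal negative charge and bears H3 and two other hydrogens. In the aldehyde, C5 bears one hydrogen, is double-bonded to O9 and stands directly on a five-membered ring that contains sulfur. As drawn, from left to right, this step is a transfer of two hydrogens from an amine borane to a carbonyl group. Comparing the two sides, H7-N7 and B3-H3 break, while H7-O9 and H3-C5 form. C5-O9 drops to a single bond.

How high does the saddle point of this step lie above the separated molecules? What reaction energy separates the two sides? And how far do these values differ from one level to another? The discussion here concerns this one saddle point and these three levels alone.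

The level is B3LYP-D3(BJ)/def2-SVP in the gas phase, the energies are given in electronic energy and a barrier is counted from the separated molecules, unless something else is named. The saddle point and the minima on both sides were optimised at B3LYP-D3(BJ)/def2-SVP, and each other level named here is a single point on those structures. For the saddle point, the calculation returns a barrier of 2.4 kcal/mol above the separated molecules, in electronic energy at B3LYP-D3(BJ)/def2-SVP in the gas phase. The step as a whole comes with a reaction energy of -14.7 kcal/mol between the separate, relaxed molecules of the two sides, in electronic energy at B3LYP-D3(BJ)/def2-SVP in the gas phase.

The second level changes both the functional and the basis set. Its single point on the same structures places the saddle point at a barrier of 3.1 kcal/mol above the separated molecules, in electronic energy at PBE0-D3(BJ)/def2-TZVP//B3LYP-D3(BJ)/def2-SVP in the gas phase. Between the two sides of the step lies a reaction energy of -16.2 kcal/mol between the separate, relaxed molecules of the two sides, in electronic energy at PBE0-D3(BJ)/def2-TZVP//B3LYP-D3(BJ)/def2-SVP in the gas phase. Going from B3LYP-D3(BJ)/def2-SVP to PBE0-D3(BJ)/def2-TZVP//B3LYP-D3(BJ)/def2-SVP, in electronic energy in the gas phase, moves the barrier, counted from the separated molecules, by 0.7 kcal/mol: the two values count as about the same.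

The third level brings another functional and another basis set to those structures. Here the saddle point stands at a barrier of 7.6 kcal/mol above the separated molecules, in electronic energy at ωB97X-D/6-311+G(d,p)//B3LYP-D3(BJ)/def2-SVP in the gas phase. The step as a whole now comes with a reaction energy of -17.9 kcal/mol between the separate, relaxed molecules of the two sides, in electronic energy at ωB97X-D/6-311+G(d,p)//B3LYP-D3(BJ)/def2-SVP in the gas phase. Going from B3LYP-D3(BJ)/def2-SVP to ωB97X-D/6-311+G(d,p)//B3LYP-D3(BJ)/def2-SVP, in electronic energy in the gas phase, raises the barrier, counted from the separated molecules, by 5.2 kcal/mol.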